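How do I read the barrier for this ring giving up its sulfur dioxide, starting from the drawing?

Start with the groups at the reacting atoms in `C[C:6]1=[CH:7][CH:9]=[C:4](C(=O)C(F)(F)F)[CH2:8][S:5](=O)(=O)[CH2:2]1>>C[C:6](/[CH:7]=[CH:9]\[C:4](C(=O)C(F)(F)F)=[CH2:8])=[CH2:2].O=[S:5]=O`. S5 bears two oxygens and stands between two methylene carbons, C2 and C8.

As drawn, from left to right, this step is a cheletropic loss of sulfur dioxide from a 2,7-dihydrothiepine 1,1-dioxide to a hexa-1,3,5-triene whose middle double bond is cis along the chain.

The reactant is a seven-membered ring of six carbons and one sulfur. Beside C8 stands C4, which bears a trifluoroacetyl group, a carbonyl carbon joined to a trifluoromethyl group. Beside C2 stands C6, which bears a methyl group. C4 is double-bonded to C9 and C6 is double-bonded to C7, and a single bond joins C9 to C7. The two double bonds of the ring therefore form a diene running from C4 to C6.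

The step breaks two bonds, C8-S5 and C2-S5, and S5 leaves with its two oxygens as sulfur dioxide. Within the carbon framework, C8-C4 rises to a double bond, as do C9-C7 and C6-C2. C4-C9 drops to a single bond, as does C7-C6. The new chain has a methylene end at each terminus: C8 is double-bonded to C4, which bears the trifluoroacetyl group, and C2 is double-bonded to C6, which bears the methyl group.

The two barriers told here count from the reactant at its lowest located minimum; in this class one molecule passes through the saddle point; all at B3LYP-D3(BJ)/def2-SVP in the gas phase, the geometries and harmonic frequencies too.

No vibration is ever at rest; what all of them keep at absolute zero is the zero-point energy, and its change enters the barrier.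

This step's barrier: 22.2 kcal/mol in electronic energy, 19.5 kcal/mol with zero-point energy; the correction is -2.7 kcal/mol.

109 steps counted for the class: a median correction of -2.7 kcal/mol, four in five between -3.0 kcal/mol and -2.5 kcal/mol; this step's correction lies inside that range.

For a further step of the class: its electronic barrier less 2.7 kcal/mol, margin 0.3 kcal/mol: enough in at least four of five counted steps.

Here: 22.2 kcal/mol less 2.7 kcal/mol leaves 19.5 kcal/mol, against 19.5 kcal/mol computed: 0.0 kcal/mol apart, inside the margin. B3LYP-D3(BJ)/def2-SVP puts this step's electronic barrier too low: on the same geometries ωB97M-V/def2-TZVP gives 38.3 kcal/mol.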